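The question is how high the barrier of this step is and what its transition state looks like: `c1(=O)ccn([C@H]2[C@H]([C@@H]([C@H](O2)CO)[N:9]2CCC(CC2)C(=O)OCC)O)c(=O)[nH]1.[CH3:8][Cl:6]>>CCOC(=O)[C@H]1CC[N@@+:9]([C@H]2[C@H](O)[C@H](n3ccc(=O)[nH]c3=O)O[C@@H]2CO)([CH3:8])CC1.[Cl-:6]`. The forecaster could see the structures and the bonds that change, and it could see no calculated number. The drawing shows a displacement of halide from an alkyl halide by a tertiary amine. N9 sits in a six-membered ring and is also bonded to a carbon of a five-membered ring that holds one oxygen. C8 is the methyl carbon of the chloromethane. N9-C8 forms and C8-Cl6 breaks, and the neutral reactants give a positively charged nitrogen and a chloride anion.

The forecaster reasoned that the lone pair on N9 would attack C8 from behind. It expected chloride to leave as C8 inverted. The forecaster thought that separating charge from a neutral pair should be costly. It expected much of that charge to appear before the new bond paid for the breaking one. The forecaster judged that the groups on N9 would raise the barrier somewhat and keep the forming bond from becoming very short. It expected the large framework to help carry the positive charge on nitrogen. The sugar oxygens and the ester group should slightly reduce the nucleophilicity of N9. The forecaster argued that the sugar hydroxyl groups could reach the departing chloride. It assumed that only part of this gain would survive, since the chloromethane could sit near the same groups in the reactants. The forecaster concluded with one figure for the barrier from these opposing effects. It expected C8-Cl6 to be stretched strongly from its normal length. It expected N9-C8 to stay clearly longer than a finished bond.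

The source of the coordinates and energies is a neural network potential named OrbMol v2. Now for the numbers, and barriers start from the complex of both partners, in gas-phase electronic energy, save where noted. For the step as drawn, the calculation yields a barrier of 29.5 kcal/mol. The blind guess of 24.0 kcal/mol for the barrier lay 5.5 kcal/mol too low. The path was traced from a single starting conformer.

The next matter is the bonding at the transition state, and GFN2-xTB gave both the charges and the Wiberg bond orders. The optimised structure there has N9-C8 with a bond order of 0.42 in the transition structure and C8-Cl6 with a bond order of 0.50. The three reacting atoms form an angle N9-C8-Cl6 of 178° at the saddle.

Now the distances. In the reactant, the chloromethane has a C8-Cl6 length of 1.79 Å at the reactant end of the path. The saddle point shows C8-Cl6 of length 2.34 Å at the saddle point, and the guess of 2.38 Å for C8-Cl6 ended up 0.04 Å too long. On the nitrogen side, the product has N9-C8 measuring 1.50 Å at the product end of the path. The saddle point has N9-C8 measuring 1.94 Å at the transition state. The guess of 1.98 Å for N9-C8 was 0.04 Å too long. The potential approximates ωB97M-V/def2-TZVPD.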